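Bonds to make and break, by label, in `N#C/[CH:3]=[CH:2]/[CH:8]=[CH:9]\[CH:6]=[CH2:5]>>N#C[C@H:3]1[CH2:5][CH:6]=[CH:9][CH:8]=[CH:2]1`: C5-C3 forms, and every other change is one of bond order. As drawn, from left to right, this step is a 6 pi electrocyclic ring closure.

Reading the reactant along its chain: C5 is a terminal methylene, double-bonded to C6; C6 is joined by a single bond to C9; C9 is double-bonded to C8; C8 is joined by a single bond to C2; C2 is double-bonded to C3; C3 carries the cyano group. This is an open chain of six carbons with three double bonds, alternating with two single bonds. Its two ends, C5 and C3, are the atoms that meet. The middle double bond, C9-C8, is drawn cis, with C6 and C2 on the same side of it. C2-C3 is drawn trans, with C8 and the cyano group on opposite sides.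

Bookkeeping for the order changes: C5-C6, C9-C8 and C2-C3 each drops to a single bond. C6-C9 and C8-C2 each rises to a double bond.

At the reacting atoms, C5 bears two hydrogens and C3 bears one hydrogen and the cyano group. C6, C9, C8 and C2 bear one hydrogen each, and the chain has no other substituent.

New in `N#C[C@@H:3]1[CH:2]=[CH:8][CH:9]=[CH:6][CH2:5]1`: a six-membered carbon ring closed by C5-C3, with its two double bonds at C6-C9 and C8-C2. C5 is now a ring methylene, and C3 is a saturated ring carbon holding its hydrogen and the cyano group, a stereocentre drawn in one configuration.

Both barriers are electronic energies in the gas phase, counted from the reactant at its lowest located minimum, on geometries from B3LYP-D3(BJ)/def2-SVP. 28.6 kcal/mol at B3LYP-D3(BJ)/def2-SVP, 30.2 kcal/mol at ωB97M-V/def2-TZVP: this step's barrier moves by +1.6 kcal/mol between the two. Its class, 171 steps computed alike, has a median of +1.8 kcal/mol for that change, with eight of ten from +1.0 kcal/mol to +3.1 kcal/mol: this step lies inside that span. Add the class's median to a barrier at B3LYP-D3(BJ)/def2-SVP: in eight of ten or more of these steps the sum lay within 1.3 kcal/mol of the barrier at ωB97M-V/def2-TZVP; on a next step of the class allow for as much. On this step itself 28.6 kcal/mol with the median added gives 30.4 kcal/mol, 0.2 kcal/mol from the 30.2 kcal/mol at ωB97M-V/def2-TZVP: within that allowance.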